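The question: for the step `CC(C)(C)[C:8]#[N+:1][CH2-:2].Cl[C:5]#[CH:7]>>CC(C)(C)[C:8]1=[N:1][CH2:2][CH:7]=[C:5]1Cl`, how high is the barrier, how long are the two forming bonds at the transition state, and how far along the path does that transition state lie?

The forecaster saw the structures, the bonds that change, the level, the medium and this question, and it saw no number of the calculation. The step drawn here, read from left to right, is a 1,3-dipolar cycloaddition of a nitrile ylide to an alkyne. Partner A is `[CH2-:2][N+:1]#[C:8]C(C)(C)C`, which bears N1, C2 and C8, and partner B is `[CH:7]#[C:5]Cl`, which bears C5 and C7. In partner A, C8 carries the tert-butyl group and is joined to N1, which bears the formal positive charge, and C2 is a methylene end with the formal negative charge. In partner B, C5 carries the chlorine and C7 a hydrogen. Two bonds form, C8-C5 and C2-C7. The product `CC(C)(C)[C:8]1=[N:1][CH2:2][CH:7]=[C:5]1Cl` holds a five-membered ring with one saturated carbon. In the product, C8 and N1 are joined by a double bond and C5 and C7 by another.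

From these structures the forecaster reasoned, probably mistakenly, that C2 would be the nucleophilic end of the dipole and C8 the electrophilic end; in a simple nitrile ylide the nucleophilic end is usually the nitrile carbon, here C8. On its premise, the forecaster thought that the charge on C2 would lie in a high-lying orbital and that the main interaction would be donation from C2 into the alkyne. It reasoned that the chlorine on C5 would polarize the alkyne and leave C7 as the more electrophilic site. It expected C2-C7 to be the shorter of the two forming bonds at the transition state and C8-C5 to be the longer. It expected the tert-butyl group on C8 and the chlorine on C5 to hold back the closure of C8-C5. The forecaster judged the dipole highly reactive and the alkyne modestly activated. It concluded that the climb from the complex of the two partners should be easy. It expected an early transition state with both forming bonds still long and the triple bonds of the reactants only slightly stretched.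

The first question is the geometry of the saddle point. The optimised structure has a C8-C5 distance of 2.44 Å at the transition state. The forecast of 2.65 Å for C8-C5 is 0.21 Å longer than the calculated value. The other forming bond comes out with a C2-C7 distance of 2.65 Å. The forecast of 2.25 Å for C2-C7 is 0.40 Å shorter than the calculated value. Side by side, C2-C7 at the transition state, 2.65 Å, is longer than C8-C5, 2.44 Å. Set against these, the ring of the product has a C8-C5 distance of 1.49 Å at the product end of the path and a C2-C7 distance of 1.50 Å.

By bond order is meant the Wiberg bond order in the IAO basis, by charge the IAO charge, at B3LYP-D3(BJ)/def2-SVP. How far have the two forming bonds come at the saddle point? In the calculation, C8-C5 stands at 18% of its change in bond order at the transition state, and C2-C7 stands at 16% of its change in bond order. In terms of bond order, the bond order of C8-C5 at the transition state, 0.19, and that of C2-C7, 0.17, are about the same. Beside them stand a C5-C7 bond order of 2.64 at the transition state and a C2-N1 bond order of 1.49. Over the pair, the two forming bonds have made 17% of their change in bond order on average. The blind forecast that the transition state would be early holds: the transition state is early.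

Turning to the path as a whole, the path runs in one stage. Set against each other, at the transition state, C8-C5 and C2-C7 are about equally far along. The calculation expresses this balance as a synchronicity of 0.95 at the transition state.

Next comes the flow of charge. Among the frontier orbitals, the gap from the HOMO of partner A to the LUMO of partner B at B3LYP-D3(BJ)/def2-SVP, 6.3 eV, is smaller than the gap from the HOMO of partner B to the LUMO of partner A at B3LYP-D3(BJ)/def2-SVP, 7.4 eV. On the charges, partner A has given up 0.15 e of charge at the transition state, and partner B has taken up 0.15 e of charge at the transition state.

What remains is the energy. Energies are given in electronic energy at ωB97M-V/def2-TZVP//B3LYP-D3(BJ)/def2-SVP in the gas phase and a barrier is counted from the complex of the two partners, unless something else is named. For the cost of reaching the transition-state shape, the electronic distortion energy of partner B at B3LYP-D3(BJ)/def2-SVP in the gas phase, 8.2 kcal/mol, is larger than that of partner A, 6.9 kcal/mol. For a surrounding continuum, the barrier, counted from the separated molecules, rises by 1.1 kcal/mol on the way from the gas phase into a conductor-like polarizable continuum model of acetonitrile, at B3LYP-D3(BJ)/def2-SVP, in electronic energy. The step as a whole has a -99.6 kcal/mol reaction energy between the minima at the two ends of the path, in electronic energy at ωB97M-V/def2-TZVP//B3LYP-D3(BJ)/def2-SVP in the gas phase.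

The barrier itself comes last. On the geometries optimised at B3LYP-D3(BJ)/def2-SVP, the saddle point's and those of the minima on both sides, the barrier in electronic energy above the complex of the two partners in the gas phase comes to 7.4 kcal/mol at B3LYP-D3(BJ)/def2-SVP, 8.4 kcal/mol at B3LYP-D3(BJ)/def2-TZVP, 9.3 kcal/mol at ωB97X-D/def2-SVP, 10.8 kcal/mol at ωB97X-D/def2-TZVP and 9.6 kcal/mol at ωB97M-V/def2-TZVP. The blind forecast of 9.5 kcal/mol for the barrier in electronic energy above the complex of the two partners at ωB97M-V/def2-TZVP//B3LYP-D3(BJ)/def2-SVP in the gas phase lies 0.1 kcal/mol under the calculated value and counts as a hit.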